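On seeing the structures, the forecaster thought of dihydrogen adding across a conjugated row of four atoms. The molecules are `[H][H]` and `[H]/N=C1\NC1=C=C`, and the product is `C=CC1=C(N)N1`. With labels on the reacting atoms the step is written `[H][H].[H]/[N:8]=[C:7]1\N[C:9]1=[C:4]=C>>C=[CH:4][C:9]1=[C:7]([NH2:8])N1`. To fix the names, partner A is `[H][H]`, which bears Ha and Hb, and partner B is `[H]/[N:8]=[C:7]1\N[C:9]1=[C:4]=C`, which bears C4, C7, N8 and C9.

What has to happen can be read off the drawings. N8 is the nitrogen atom of the imine group outside the three-membered ring, C7 is the ring carbon that carries it, C9 is the neighbouring ring carbon, and C4 is the middle carbon of the cumulated chain that hangs on C9. The bond Ha-Hb breaks. The bond N8-Ha forms, and the bond C4-Hb forms. C7-N8 drops to a single bond, C7-C9 rises to a double bond, and C9-C4 drops to a single bond. No bond of the small ring is cut.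

How high would the barrier be? The forecaster reasoned that the bond of dihydrogen is strong and apolar, and that stretching it while the new bonds are still incomplete should be costly. It reasoned further that the product, with its double bond inside the small nitrogen ring, would be an unfavourable arrangement, and that the loss of the cumulated chain and the change from imine to amine would make up for this only in part. From both thoughts the forecaster expected a demanding step.

Where on the way would the saddle point lie? The forecaster judged that the step should change little in energy or cost some, and it expected a central transition state for that reason.

What of the two new bonds? The forecaster pictured the imine as polar, with the hydrogen bound for nitrogen as the protic end and the one bound for carbon as the hydridic end. It expected the bond to nitrogen to be the tighter of the two at the saddle point, and the bond to carbon should then be the more stretched one.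

Now the computed geometry. The reacting atoms form a ring of six atoms at the saddle point, and the optimised structure has a single imaginary frequency of 1070i cm-1. On the carbon side it shows C4-Hb at 1.60 Å at the transition state, which ends as C4-Hb at 1.10 Å at the product end of the path. The blind forecast of 1.55 Å for C4-Hb at the transition state came out 0.05 Å too short, which counts as a hit.

On the nitrogen side the same structure has N8-Ha at 1.52 Å, and the finished bond is N8-Ha at 1.01 Å at the product end of the path. Regarding this distance, the blind forecast of 1.30 Å for N8-Ha at the transition state came out 0.22 Å too short.

The bond of dihydrogen completes the geometry: the path starts with Ha-Hb at 0.76 Å at the reactant end of the path and reaches Ha-Hb at 0.94 Å at the transition state.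

How far have the bonds come in electronic terms? A definition is needed: by bond order is meant the Wiberg bond order in the IAO basis, at B3LYP-D3(BJ)/def2-SVP. In the calculation, the bond order of C4-Hb at the transition state, 0.32, and that of N8-Ha, 0.31, are about the same. The breaking bond appears as Ha-Hb with a bond order of 0.56 at the transition state. Counted as progress, the three forming and breaking bonds have made 37% of their change in bond order on average. The calculation also assigns a synchronicity of 0.92 at the transition state, and the path runs in one stage. As to the place of the saddle point, the blind forecast that the transition state would be central does not hold: the saddle point is early.

What does each molecule pay to reach this shape? The convention for the energies comes here: what follows is electronic energy at ωB97M-V/def2-TZVP on geometries from B3LYP-D3(BJ)/def2-SVP in the gas phase wherever nothing else is named, with each barrier counted from the separated molecules. For the two molecules, the electronic distortion energy of partner A at B3LYP-D3(BJ)/def2-SVP in the gas phase, 8.9 kcal/mol, is smaller than that of partner B, 39.1 kcal/mol. Against these costs stands an electronic interaction energy of -9.1 kcal/mol between the two distorted partners at the transition state at B3LYP-D3(BJ)/def2-SVP in the gas phase.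

There remains the height of the barrier itself. One functional yields a 38.8 kcal/mol barrier in electronic energy above the separated molecules at B3LYP-D3(BJ)/def2-SVP in the gas phase. A second one yields a 46.1 kcal/mol barrier in electronic energy above the separated molecules at M06-2X/def2-TZVP//B3LYP-D3(BJ)/def2-SVP in the gas phase. The reference calculation arrives at a 44.0 kcal/mol barrier in electronic energy above the separated molecules at ωB97M-V/def2-TZVP//B3LYP-D3(BJ)/def2-SVP in the gas phase. The blind forecast of 50.0 kcal/mol for the barrier in electronic energy above the separated molecules at ωB97M-V/def2-TZVP//B3LYP-D3(BJ)/def2-SVP in the gas phase came out 6.0 kcal/mol too high.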